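On seeing `C=[C:8]1[C:9](=O)[O:3][C:2]1(C)C`, the forecaster thought of a four-membered lactone ring that would split into two pieces in a single event. The drawn structures show what has to happen. C9-C8 breaks and C2-O3 breaks, C9 and O3 leave as `O=C=O`, and C8 and C2 stay joined in `C=C=C(C)C`.

Which of the two ring bonds would give way more readily? The forecaster reasoned that the two methyl groups on C2 should ease a heterolytic stretching of the carbon-oxygen bond. It reasoned that C2 could carry some positive charge while the ester oxygen would take the negative end. The forecaster therefore expected C2-O3 to be clearly the longer of the two at the transition state, and it expected C9-C8 to be stretched as well but to a smaller degree.

How high would the barrier be? The forecaster argued that two sigma bonds would have to be paid for, and that the growing pi bonds and the opening of the small ring would repay only part of the cost. It expected the methyl groups and the exocyclic alkene to trim the figure somewhat.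

What would the transition state look like? The forecaster pictured both bonds as roughly midway through their breaking, with fragments that would not yet have their final shapes. It concluded that the transition state should be central.

Now the calculation, beginning with geometry. In the ring as optimised, the carbon-carbon bond starts as C9-C8 at 1.50 Å at the reactant end of the path. The saddle point, where the reacting atoms form a ring of four atoms, has C9-C8 at 1.73 Å at the transition state. On this distance, the forecast of 1.95 Å for C9-C8 came out 0.22 Å too long.

The carbon-oxygen bond comes next. Its starting value is C2-O3 at 1.49 Å at the reactant end of the path, and the optimised saddle point shows C2-O3 at 2.35 Å at the transition state. The forecast of 2.10 Å for C2-O3 came out 0.25 Å too short.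

How high is the climb? A convention is needed here: energies are given in electronic energy at ωB97M-V/def2-TZVP//B3LYP-D3(BJ)/def2-SVP in the gas phase, unless something else is named, and a barrier is counted from the minimum at the reactant end of the path. A look across the functionals comes beforehand, and one of them yields a 39.8 kcal/mol barrier in electronic energy above the minimum at the reactant end of the path at B3LYP-D3(BJ)/def2-SVP in the gas phase. Another yields a 44.5 kcal/mol barrier in electronic energy above the minimum at the reactant end of the path at M06-2X/def2-TZVP//B3LYP-D3(BJ)/def2-SVP in the gas phase. The reference value is a 45.0 kcal/mol barrier in electronic energy above the minimum at the reactant end of the path at ωB97M-V/def2-TZVP//B3LYP-D3(BJ)/def2-SVP in the gas phase. For this quantity, the blind forecast of 38.0 kcal/mol for the barrier in electronic energy above the minimum at the reactant end of the path at ωB97M-V/def2-TZVP//B3LYP-D3(BJ)/def2-SVP in the gas phase came out 7.0 kcal/mol too low.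

How far have the bonds come at the top? One more definition: by bond order is meant the Wiberg bond order in the IAO basis, by charge the IAO charge, at B3LYP-D3(BJ)/def2-SVP. The analysis of the saddle point assigns a C9-C8 bond order of 0.60 at the transition state and a C2-O3 bond order of 0.10. Expressed as progress, C9-C8 has covered 38% of the way to its product bond order, while C2-O3 has covered 89% of the way to its product bond order. The two bonds that stay show a C2-C8 bond order of 1.23 and a C9-O3 bond order of 1.53. The two breaking bonds have made 63% of their change in bond order on average. As to where the saddle point lies along the path, the blind forecast that the transition state would be central does not hold: this is a late transition state.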